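What is actually on the page? Start with the drawing: `CC(C)O[C:2]1=[C:8](C(F)(F)F)[CH2:9][N:1]=[N:3][CH2:7]1>>CC(C)O[C:2]([C:8](C(F)(F)F)=[CH2:9])=[CH2:7].[N:1]#[N:3]`. The ring has six atoms. C2 carries the isopropoxy group through its oxygen, C8 carries the trifluoromethyl group, and these two carbons share the ring double bond. Next to C8 stands the methylene carbon C9, bonded to N1. Next to C2 stands the methylene carbon C7, bonded to N3. N1 and N3 are joined to each other by a double bond.

Which bonds have to change? Comparing the two sides, C9-N1 breaks and C7-N3 breaks. C9-C8 rises to a double bond, C2-C7 rises to a double bond, and C8-C2 drops to a single bond. N3-N1 goes from double in the ring to triple in the departing molecule.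

The step drawn here, read from left to right, is a retro-Diels-Alder loss of dinitrogen from a 3,6-dihydropyridazine to a diene.

The drawing names the bonds; a height for the barrier has to come from a calculation. The saddle point and the minima on both sides were optimised at B3LYP-D3(BJ)/def2-SVP, and every other level here is a single point on those geometries. The level is B3LYP-D3(BJ)/def2-SVP in the gas phase and the energies are given in electronic energy, unless something else is named; a barrier is counted from the reactant at its lowest located minimum.

Three things remain to be established. How far does the barrier differ from level to level, and in which direction each time? What does the barrier come to at each level? And what does the reaction energy come to at each?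

Begin with the basis set alone: set against B3LYP-D3(BJ)/def2-SVP, B3LYP-D3(BJ)/def2-TZVP//B3LYP-D3(BJ)/def2-SVP lowers the barrier, counted from the reactant at its lowest located minimum, by 1.7 kcal/mol, both in electronic energy in the gas phase. With method and basis set both exchanged, set against B3LYP-D3(BJ)/def2-SVP, M06-2X/6-311+G(d,p)//B3LYP-D3(BJ)/def2-SVP raises the barrier, counted from the reactant at its lowest located minimum, by 1.6 kcal/mol, both in electronic energy in the gas phase. Now exchange the method and keep the basis set of the geometry's own level: set against B3LYP-D3(BJ)/def2-SVP, PBE0-D3(BJ)/def2-SVP//B3LYP-D3(BJ)/def2-SVP raises the barrier, counted from the reactant at its lowest located minimum, by 3.7 kcal/mol, both in electronic energy in the gas phase. Exchanging method and basis set both once again, set against B3LYP-D3(BJ)/def2-SVP, ωB97M-V/def2-TZVP//B3LYP-D3(BJ)/def2-SVP raises the barrier, counted from the reactant at its lowest located minimum, by 2.7 kcal/mol, both in electronic energy in the gas phase. The remaining level again keeps the original basis set: set against B3LYP-D3(BJ)/def2-SVP, ωB97X-D/def2-SVP//B3LYP-D3(BJ)/def2-SVP raises the barrier, counted from the reactant at its lowest located minimum, by 5.5 kcal/mol, both in electronic energy in the gas phase.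

A shift tells only the difference, so what are the barriers themselves? In the calculation, the barrier in electronic energy above the reactant at its lowest located minimum in the gas phase, always with the saddle point and the minima on both sides as optimised at B3LYP-D3(BJ)/def2-SVP, comes to 10.4 kcal/mol at B3LYP-D3(BJ)/def2-SVP, 8.7 kcal/mol at B3LYP-D3(BJ)/def2-TZVP, 12.0 kcal/mol at M06-2X/6-311+G(d,p), 14.1 kcal/mol at PBE0-D3(BJ)/def2-SVP, 13.1 kcal/mol at ωB97M-V/def2-TZVP and 15.8 kcal/mol at ωB97X-D/def2-SVP.

That leaves the energy of the whole step, from the ring to the two separate molecules `C=C(OC(C)C)C(=C)C(F)(F)F` and `N#N`. The calculation starts from a reaction energy in electronic energy between the separate, relaxed molecules of the two sides at B3LYP-D3(BJ)/def2-SVP in the gas phase that comes to -32.5 kcal/mol. Beside it stands a reaction energy in electronic energy between the separate, relaxed molecules of the two sides at B3LYP-D3(BJ)/def2-TZVP//B3LYP-D3(BJ)/def2-SVP in the gas phase that comes to -38.4 kcal/mol. Next comes a reaction energy in electronic energy between the separate, relaxed molecules of the two sides at M06-2X/6-311+G(d,p)//B3LYP-D3(BJ)/def2-SVP in the gas phase that comes to -38.7 kcal/mol. Then comes a reaction energy in electronic energy between the separate, relaxed molecules of the two sides at PBE0-D3(BJ)/def2-SVP//B3LYP-D3(BJ)/def2-SVP in the gas phase that comes to -24.8 kcal/mol. The remaining two are a reaction energy in electronic energy between the separate, relaxed molecules of the two sides at ωB97M-V/def2-TZVP//B3LYP-D3(BJ)/def2-SVP in the gas phase that comes to -38.3 kcal/mol and a reaction energy in electronic energy between the separate, relaxed molecules of the two sides at ωB97X-D/def2-SVP//B3LYP-D3(BJ)/def2-SVP in the gas phase that comes to -30.1 kcal/mol.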